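Two bonds change in `[SH-:3].C[CH2:9][F:7]>>C[CH2:9][SH:3].[F-:7]`. S3-C9 forms, and C9-F7 breaks. The sulfur anion `[SH-:3]` meets `C[CH2:9][F:7]`, and what leaves is `C[CH2:9][SH:3]` beside `[F-:7]`. The negative charge is drawn on S3 at the start and on F7 at the end.

How high is the saddle point between the two sides? That question has no single answer until a convention is fixed. Here barriers are counted from the separated molecules; the geometries were optimised in that medium too; unless something else is named they are given in electronic energy, in a conductor-like polarizable continuum model of acetonitrile, at ωB97M-V/def2-TZVP//B3LYP-D3(BJ)/ma-def2-SVP (with p functions on hydrogen). In that convention the step shows a 29.7 kcal/mol barrier in electronic energy above the separated molecules at ωB97M-V/def2-TZVP//B3LYP-D3(BJ)/ma-def2-SVP (with p functions on hydrogen) in a conductor-like polarizable continuum model of acetonitrile.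

What does the vibrational ground state do to this number? With the zero-point term included, the calculation gives a 29.1 kcal/mol barrier in electronic energy with zero-point energy above the separated molecules at ωB97M-V/def2-TZVP//B3LYP-D3(BJ)/ma-def2-SVP (with p functions on hydrogen) in a conductor-like polarizable continuum model of acetonitrile. As for the size of that step, going from electronic energy to electronic energy with zero-point energy at B3LYP-D3(BJ)/ma-def2-SVP (with p functions on hydrogen) in a conductor-like polarizable continuum model of acetonitrile moves the barrier, counted from the separated molecules, by 0.5 kcal/mol, which counts as about the same.

And the thermal terms? The same saddle point then stands for a 28.9 kcal/mol barrier in enthalpy above the separated molecules at ωB97M-V/def2-TZVP//B3LYP-D3(BJ)/ma-def2-SVP (with p functions on hydrogen) in a conductor-like polarizable continuum model of acetonitrile. Along this line, going from electronic energy to enthalpy at B3LYP-D3(BJ)/ma-def2-SVP (with p functions on hydrogen) in a conductor-like polarizable continuum model of acetonitrile moves the barrier, counted from the separated molecules, by 0.7 kcal/mol, which counts as about the same.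

What happens on passing to free energy, with two molecules becoming one saddle point? The harmonic treatment leads to a 36.6 kcal/mol barrier in free energy (harmonic, 1 atm) above the separated molecules at ωB97M-V/def2-TZVP//B3LYP-D3(BJ)/ma-def2-SVP (with p functions on hydrogen) in a conductor-like polarizable continuum model of acetonitrile. Here going from electronic energy to free energy (harmonic, 1 atm) at B3LYP-D3(BJ)/ma-def2-SVP (with p functions on hydrogen) in a conductor-like polarizable continuum model of acetonitrile raises the barrier, counted from the separated molecules, by 7.0 kcal/mol.

Does the handling of the low vibrational modes matter? Treated after Grimme, they leave a 36.9 kcal/mol barrier in free energy (low modes after Grimme, 1 atm) above the separated molecules at ωB97M-V/def2-TZVP//B3LYP-D3(BJ)/ma-def2-SVP (with p functions on hydrogen) in a conductor-like polarizable continuum model of acetonitrile.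

Which concentration do these free energies refer to? The standard state is the reference concentration or pressure assigned to every species, and for dissolved species a molar concentration replaces the pressure of an ideal gas. On the molar scale the harmonic value becomes a 34.7 kcal/mol barrier in free energy (harmonic, 1 M) above the separated molecules at ωB97M-V/def2-TZVP//B3LYP-D3(BJ)/ma-def2-SVP (with p functions on hydrogen) in a conductor-like polarizable continuum model of acetonitrile. For this change of kind, going from electronic energy to free energy (harmonic, 1 M) at B3LYP-D3(BJ)/ma-def2-SVP (with p functions on hydrogen) in a conductor-like polarizable continuum model of acetonitrile raises the barrier, counted from the separated molecules, by 5.1 kcal/mol.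

What do other levels of theory make of the same geometries? Returning to the bare electronic energy, with the saddle point and the minima on both sides kept as optimised at B3LYP-D3(BJ)/ma-def2-SVP (with p functions on hydrogen), the barrier in electronic energy above the separated molecules in a conductor-like polarizable continuum model of acetonitrile comes to 24.8 kcal/mol at B3LYP-D3(BJ)/ma-def2-SVP (with p functions on hydrogen), 24.4 kcal/mol at B3LYP-D3(BJ)/def2-TZVP, 32.2 kcal/mol at M06-2X/def2-TZVP, 28.2 kcal/mol at PBE0-D3(BJ)/def2-TZVP and 29.7 kcal/mol at ωB97M-V/def2-TZVP.

Which number, then, combines the Grimme treatment of the low modes with the molar standard state? For S3-C9 and C9-F7 in this step it is a 35.0 kcal/mol barrier in free energy (low modes after Grimme, 1 M) above the separated molecules at ωB97M-V/def2-TZVP//B3LYP-D3(BJ)/ma-def2-SVP (with p functions on hydrogen) in a conductor-like polarizable continuum model of acetonitrile.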